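How far along its path does the saddle point of this step lie, and does that go with its class?

Start with what sits on the reacting atoms in the reaction as drawn, `C[CH:5]=[N+:1]=[N-:7].COC(=O)[CH:2]=[C:9](C)C>>COC(=O)[C@@H:2]1[C@H:5](C)[N:1]=[N:7][C:9]1(C)C`. On the left stands `C[CH:5]=[N+:1]=[N-:7]`, which carries a methyl group and one hydrogen on C5. C5 is joined to N1, which bears a positive formal charge, and the end atom N7 bears a negative formal charge. Beside it stands `COC(=O)[CH:2]=[C:9](C)C`, in which C2 and C9 are joined by the double bond of the alkene. C2 carries the ester group, a methyl ester, and one hydrogen. C9 carries two methyl groups. So the ester group sits on one alkene carbon and the pair of methyl groups sits on the other.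

The step drawn here, read from left to right, is a 1,3-dipolar cycloaddition of a diazo compound to an alkene.

Now follow the atoms across the arrow to `COC(=O)[C@@H:2]1[C@H:5](C)[N:1]=[N:7][C:9]1(C)C`. Every atom of the two molecules stays in this one product. C5 is now bonded to C2, and N7 is now bonded to C9. Those are the two new bonds: C5-C2 forms and N7-C9 forms, in the same step. Look at which end goes where: the carbon end of the diazo compound, C5, meets the alkene carbon with the ester group, C2, and the nitrogen end, N7, meets the alkene carbon with the two methyl groups, C9. C5-N1 drops to a single bond, and C2-C9 drops to a single bond. N1-N7 is drawn as a double bond on each side of the arrow. The formal charges on N1 and N7 are gone in the product as drawn.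

The product holds a ring of five atoms, running from C2 to C5, N1, N7, C9 and back to C2. Each ring carbon keeps what it carried: C5 its methyl group, C2 its ester group, C9 its two methyl groups. The methyl group on C5 and the ester group on C2 therefore stand on neighbouring ring atoms, and the drawing fixes the configuration at C5 and at C2. At the saddle point, C5, N1, N7, C9 and C2 form a ring of five atoms.

Energies are electronic, at B3LYP-D3(BJ)/def2-SVP in the gas phase, counted from the complex of the two partners; how far a bond has come means the share made of its change in Wiberg bond order between the path's two ends. 16.0 kcal/mol up to the saddle point, -23.7 kcal/mol from end to end of the path. The saddle point has C5-C2 at 2.31 Å (bond order 0.31) and N7-C9 at 2.14 Å (bond order 0.35). At the saddle point the two forming bonds have come 34% of their way on the mean; its class, 657 steps computed alike, has a median of 34%, with eight of ten from 27% to 39%: this step lies inside that span. Cut in two at their median reaction energy, -23.3 kcal/mol, these steps part so: the more downhill half has its saddle points at a median of 32%, the other half at 37%: in this class the bonds have come less far at the saddle points of the more downhill steps; this step is of the more downhill half. Three classes, computed alike and ordered by their median reaction energies, each with that median and, behind it, the median of how far the bonds have come at its saddle points: 166 steps of the kind a 1,3-dipolar cycloaddition of a nitrile ylide to an alkene: -61.9 kcal/mol, 23%; this step's own class, 657 steps: -23.3 kcal/mol, 34%; 32 steps of the kind a [2+2] cycloreversion of a cyclobutanone to a ketene and an alkene: +22.7 kcal/mol, 52%. On a next step of this step's class allow for 7 points to either side of the class's median: eight of ten or more of its steps lie within that; less far the more downhill that next step is. On the same geometries the more reliable ωB97M-V/def2-TZVP gives this step a reaction energy of -33.3 kcal/mol. At ωB97M-V/def2-TZVP the median reaction energy for this step's class would be about -31 kcal/mol in place of -23.3 kcal/mol. At ωB97M-V/def2-TZVP the median reaction energy for the 1,3-dipolar cycloaddition of a nitrile ylide to an alkene would be about -70 kcal/mol in place of -61.9 kcal/mol.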